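`C[NH:9][NH:4][CH2:7][CH2:2]O`

Next to the reacting atoms the drawing places a methyl group on N9 and a hydroxyl group on C2, in the step `C[NH:9][NH:4][CH2:7][CH2:2]O>>C/[N:9]=[NH+:4]\[CH2-:7].O[CH3:2]`. What changes in this step is this: a carbon-hydrogen bond forms, a carbon-carbon bond breaks, a hydrogen-nitrogen bond breaks and a nitrogen-nitrogen single bond becomes a double bond; the class of this step holds steps that start from one molecule, taken from a public data set and computed anew, that share one pattern of such changes with it. The sorting looks at the changing bonds and at which of them share an atom, at nothing beyond in the molecule; the members hold up to 10 non-hydrogen atoms. The reactant `C[NH:9][NH:4][CH2:7][CH2:2]O` is one open chain: a hydrazine with a methyl group on one nitrogen and, on the other, a two-carbon chain that ends in a hydroxyl group. N9 bears H9 beside its methyl group and is bonded to N4. N4 bears one hydrogen and is bonded to C7. C7 and C2 are both methylene carbons. H9 passes from nitrogen to carbon: the N9-H9 bond breaks and the C2-H9 bond forms. The C2-C7 bond breaks in the same step, and the one molecule becomes two. At the saddle point H9, N9, N4, C7 and C2 form a ring of five atoms. One product is methanol, `[CH3:2]O`, in which H9 is the new hydrogen on C2. The other is `[CH2-:7]/[NH+:4]=[N:9]\C`: N4-N9 rises to a double bond, N4 bears a formal positive charge, C7 is a methylene end with a formal negative charge, and N9 has lost its hydrogen. The geometries come from B3LYP-D3(BJ)/def2-SVP; the barriers, electronic energies in the gas phase, count from the minimum at the reactant end of the path. The barrier of this step: 78.2 kcal/mol at M06-2X/def2-TZVP; 78.6 kcal/mol at ωB97M-V/def2-TZVP; the move, +0.4 kcal/mol. In its class, 57 steps computed alike, the same change comes to 0.0 kcal/mol in the median and to between -0.5 kcal/mol and +0.4 kcal/mol in eight of ten: this step lies at the upper edge of that span. A small median move, 0.0 kcal/mol: the allowance is what to mind; take the barrier at M06-2X/def2-TZVP of a next step computed alike and add the median of its class; the barrier at ωB97M-V/def2-TZVP should lie within 0.5 kcal/mol of that: it held in eight of ten or more of these steps. Taken as it is, this step's barrier at M06-2X/def2-TZVP misses the one at ωB97M-V/def2-TZVP by 0.4 kcal/mol; adding the median gives 78.2 kcal/mol and leaves 0.4 kcal/mol: within the allowance. This step belongs to the 57 steps counted.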